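`C/[N:3]=[N+:4](\C)[N-:7]C(=O)C(F)(F)F.C[C:5](CC#N)=[CH2:2]`

The bonds of this step change within a ring of five reacting atoms at the saddle point, taken in the order N3, N4, N7, C2, C5, with an exo shape, and the reaction as drawn is `C/[N:3]=[N+:4](\C)[N-:7]C(=O)C(F)(F)F.C[C:5](CC#N)=[CH2:2]>>C[N:3]1[N:4](C)[N:7](C(=O)C(F)(F)F)[CH2:2][C@:5]1(C)CC#N`. As drawn, from left to right, this step is a 1,3-dipolar cycloaddition of an azimine to an alkene. The azimine is an open chain of three nitrogen atoms. N3 stands at one end of the chain, carries a methyl group and is joined by a double bond to N4. N4, the middle atom, carries the formal positive charge and a second methyl group. N7, at the other end, is joined to N4 by a single bond, carries the formal negative charge and bears a trifluoroacetyl group through its carbonyl carbon. The alkene is a nitrile with a terminal double bond: C2 is a bare methylene end, and C5, the inner alkene carbon, bears a methyl group and a cyanomethyl group. Two bonds form, each from an end of the nitrogen chain to an alkene carbon: N3-C5 joins the methyl-bearing end to the substituted carbon, and N7-C2 joins the acylated end to the methylene end. N3-N4 drops to a single bond, and C5-C2 drops to a single bond. The product is a saturated five-membered ring of three nitrogen atoms and two carbon atoms, with no formal charges, and C5 is now a quaternary centre drawn with a defined configuration. One level throughout, B3LYP-D3(BJ)/def2-SVP, geometries and harmonic frequencies included; 298.15 K, ideal gases at 1 atm each; in this class two molecules meet at the saddle point; each barrier is taken from the separated molecules. Zero-point energy, thermal enthalpy and entropy all change on the way up; the first two changes, and minus the temperature times the third, make the electronic barrier a free energy of activation. A correction of +16.2 kcal/mol leads from this step's barrier of 2.4 kcal/mol in electronic energy to 18.6 kcal/mol in free energy. The entropy term alone comes to +15.4 kcal/mol: at the saddle point two molecules move as one unit, and free motion has turned into vibration. 198 of this class's steps give a median correction of +15.4 kcal/mol; their middle four fifths span +14.1 kcal/mol to +16.4 kcal/mol; the step told here lies inside that range. With 15.4 kcal/mol added, the electronic barrier met the barrier in free energy within 1.3 kcal/mol in at least four of five counted steps; the same serves for a further step of the class. 2.4 kcal/mol plus 15.4 kcal/mol makes 17.8 kcal/mol; computed: 18.6 kcal/mol; the gap, 0.8 kcal/mol, lies inside the margin.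

How often such an estimate holds was counted on some computed cases of the class; for further cases it may hold less often.

On the same geometries the more reliable ωB97M-V/def2-TZVP gives this step an electronic barrier of 11.0 kcal/mol.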